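`C[N+:8](=[CH2:1])[N-:3]C(=O)C(F)(F)F.Fc1cc(F)cc([C:2]#[CH:9])c1>>C[N:8]1[CH2:1][C:2](c2cc(F)cc(F)c2)=[CH:9][N:3]1C(=O)C(F)(F)F`

`COC(=O)[N-:3][N+:8](C)=[CH2:1].Fc1cc(F)cc([C:2]#[CH:9])c1>>COC(=O)[N:3]1[N:8](C)[CH2:1][C:2](c2cc(F)cc(F)c2)=[CH:9]1`

Each of the two reactions drawn here, read from left to right, is a 1,3-dipolar cycloaddition of an azomethine imine to an alkyne.

What stays the same in both reactions is the alkyne and the three-atom frame of the azomethine imine. The alkyne is a terminal one, attached to a phenyl ring with two fluorine atoms: C2 carries the ring, C9 carries hydrogen, and C2-C9 is the triple bond. In the azomethine imine, the chain runs through C1, N8 and N3. C1 is a methylene end doubly bonded to N8, N8 carries a methyl group and a formal positive charge, and N3 carries a formal negative charge and an acyl group.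

In the trifluoromethyl member and the methoxy member alike, two bonds form and none breaks: C1-C2 joins the methylene end to the alkyne carbon that bears the ring, and N3-C9 joins the negatively charged nitrogen to the terminal alkyne carbon. C1-N8 drops to a single bond, and C2-C9 stands as a double bond in the product.

The one group that is changed sits on the carbonyl carbon bonded to N3: a trifluoromethyl group in the trifluoromethyl member, a methoxy group in the methoxy member. N3 gains a bond; the carbonyl carbon next to it gains none and loses none.

Each product is a neutral five-membered ring that holds two adjacent nitrogen atoms. One of these nitrogens keeps the methyl group, the other keeps the acyl group, and the difluorophenyl ring stands on a carbon of the ring's double bond.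

One set of geometries, from B3LYP-D3(BJ)/def2-SVP, serves both levels; both members' barriers are counted from the separated molecules; the kind of energy and the medium stay the same throughout: electronic energy, in the gas phase; at 1.0 kcal/mol or less a gap counts as too close to call.

The trifluoromethyl member's barrier stands at 7.0 kcal/mol and the methoxy member's at 4.9 kcal/mol at B3LYP-D3(BJ)/def2-SVP; between the two lies a gap of 2.1 kcal/mol, the methoxy member being the lower.

The trifluoromethyl member comes to a barrier of 10.9 kcal/mol at B3LYP-D3(BJ)/def2-TZVP, the methoxy member to one of 8.5 kcal/mol: the two lie 2.4 kcal/mol apart, and the methoxy member has the lower barrier.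

With the change of level the trifluoromethyl member's barrier moves by +3.9 kcal/mol and the methoxy member's by +3.6 kcal/mol; with its sign, as the methoxy member's barrier less the trifluoromethyl member's, the gap reads -2.1 kcal/mol and then -2.4 kcal/mol: a move of 0.3 kcal/mol.

Taking the counted pairs of the class together, 150 pairs of 171 reactions, by size, the median move is 4.1 kcal/mol for a barrier and 0.2 kcal/mol for a gap, and eight gaps of ten move by 0.7 kcal/mol or less; of the 104 pairs whose gap is called at B3LYP-D3(BJ)/def2-SVP, the order at B3LYP-D3(BJ)/def2-TZVP is the same in 94, the reverse in 1 and too close to call in 9; this pair is among those counted.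

As for a further pair of this class, the gap at B3LYP-D3(BJ)/def2-SVP stands for the gap at B3LYP-D3(BJ)/def2-TZVP, give or take 0.7 kcal/mol in eight cases of ten; a single barrier is another matter: its median move, 4.1 kcal/mol, is at least twice the gap's, 0.2 kcal/mol; what is counted is what the change of level does to a pair's gap, not the error of either level.

Here the gap moves by 0.3 kcal/mol, which is within the allowance of 0.7 kcal/mol; and the order stands: the lower barrier is the methoxy member's at B3LYP-D3(BJ)/def2-SVP and at B3LYP-D3(BJ)/def2-TZVP.

How often such an estimate holds was counted on some computed cases of the class; for further cases it may hold less often.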